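The question: how high is the barrier of the step below, and on what does the quoted number depend?

The reaction as drawn is `CC[C:4]#[N+:6][CH2-:3].FC(F)(F)c1ccc([C:9]#[CH:8])cc1>>CC[C:4]1=[N:6][CH2:3][CH:8]=[C:9]1c1ccc(C(F)(F)F)cc1`. On the left, C4 carries an ethyl group and a triple bond to N6, and N6 is joined to the methylene end C3. N6 bears the formal positive charge and C3 the formal negative one. In the alkyne, C8 carries one hydrogen, and C9 carries a phenyl ring with a trifluoromethyl group at the para position. Two bonds form, C4-C9 and C3-C8. The product holds a five-membered ring. C9-C8 and C4-N6 are each drawn triple on the left and double on the right. The step drawn here, read from left to right, is a 1,3-dipolar cycloaddition of a nitrile ylide to an alkyne.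

One saddle point lies between these two ends, yet several numbers can be quoted for its barrier. From where is the climb counted: from the separated molecules, or from the complex that they form? And what becomes of the number when the method changes while the structures stay?

Throughout, energies are given in electronic energy at ωB97M-V/def2-TZVP//B3LYP-D3(BJ)/def2-SVP in the gas phase and a barrier is counted from the separated molecules, unless something else is named. The calculation gives a barrier of 5.6 kcal/mol above the separated molecules, in electronic energy at ωB97M-V/def2-TZVP//B3LYP-D3(BJ)/def2-SVP in the gas phase. The same saddle point has a barrier of 11.0 kcal/mol above the complex of the two partners, in electronic energy at ωB97M-V/def2-TZVP//B3LYP-D3(BJ)/def2-SVP in the gas phase.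

The gap between the two starting points can also be stated for the method that produced the structures. Counted from the complex of the two partners the barrier in electronic energy at B3LYP-D3(BJ)/def2-SVP in the gas phase is 6.9 kcal/mol higher than counted from the separated molecules. Keep basis-set superposition in mind: with a double-zeta basis, partners that sit close use each other's basis functions, so the complex and the saddle point both come out a few kcal/mol too low relative to the separated molecules.

Now for the methods: how far apart do they place this barrier? Keeping the structures of the saddle point and of the minima on both sides as B3LYP-D3(BJ)/def2-SVP gave them, the barrier in electronic energy above the separated molecules in the gas phase is 2.5 kcal/mol at B3LYP-D3(BJ)/def2-SVP, 4.0 kcal/mol at B3LYP-D3(BJ)/def2-TZVP, 4.5 kcal/mol at M06-2X/6-311+G(d,p), 5.2 kcal/mol at ωB97X-D/6-311+G(d,p) and 5.6 kcal/mol at ωB97M-V/def2-TZVP. Each shift can also be stated on its own. With B3LYP-D3(BJ)/def2-SVP as the reference, B3LYP-D3(BJ)/def2-TZVP//B3LYP-D3(BJ)/def2-SVP gives a barrier, counted from the separated molecules, that is 1.5 kcal/mol higher, in electronic energy in the gas phase. Next, with B3LYP-D3(BJ)/def2-SVP as the reference, M06-2X/6-311+G(d,p)//B3LYP-D3(BJ)/def2-SVP gives a barrier, counted from the separated molecules, that is 2.0 kcal/mol higher, in electronic energy in the gas phase. Then, with B3LYP-D3(BJ)/def2-SVP as the reference, ωB97X-D/6-311+G(d,p)//B3LYP-D3(BJ)/def2-SVP gives a barrier, counted from the separated molecules, that is 2.7 kcal/mol higher, in electronic energy in the gas phase.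

Where does the step lead? The path closes with a -90.9 kcal/mol reaction energy between the minima at the two ends of the path, in electronic energy at ωB97M-V/def2-TZVP//B3LYP-D3(BJ)/def2-SVP in the gas phase. The same path shows a -85.5 kcal/mol reaction energy between the minima at the two ends of the path, in electronic energy at B3LYP-D3(BJ)/def2-SVP in the gas phase.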